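`N#CC[C:9]#[N+:3][S-:2].CC(=O)O[CH:8]=[C:5](C)C>>CC(=O)O[C@@H:8]1[C:9](CC#N)=[N:3][S:2][C:5]1(C)C`

`FC(F)[C:9]#[N+:3][S-:2].CC(=O)O[CH:8]=[C:5](C)C>>CC(=O)O[C@H:8]1[C:9](C(F)F)=[N:3][S:2][C:5]1(C)C`

The pair shown is made of two reactions of a single class: each time, from left to right as drawn, a 1,3-dipolar cycloaddition of a nitrile sulfide to an alkene.

The two structures differ at one place: C9 carries a cyanomethyl group in the cyanomethyl member and a difluoromethyl group in the difluoromethyl member. On the left-hand side of each reaction stand two molecules. One is a nitrile sulfide, an open chain of C9, N3 and S2 with a positive formal charge on N3 and a negative one on S2. The other is an alkene whose C8 bears an acetoxy group and a hydrogen and whose C5 bears two methyl groups. On the right-hand side stands one neutral molecule with a five-membered ring of C8, C9, N3, S2 and C5. In both members, C9-C8 and S2-C5 are new bonds of the right-hand side. No bond is gone outright. C8-C5 drops to a single bond, and C9-N3, drawn triple on the left, is drawn double on the right. The formal charges on N3 and S2 are gone. The changed group is bonded directly to C9 on each side, on an atom whose bonds change. On the left C9 is the end of the nitrile sulfide chain; on the right it is the ring atom between C8 and N3.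

What is compared throughout is the electronic reaction energy at B3LYP-D3(BJ)/def2-SVP; the four numbers rest on the structures optimised in the gas phase; both reaction energies are defined alike: the difference between the separate, relaxed molecules of the two sides, with the left-hand side subtracted; lower means more negative or less positive, and a lower member is named only where the two differ by more than 1.0 kcal/mol.

For the reaction energy in the gas phase the calculation returns -50.3 kcal/mol for the cyanomethyl member and -50.4 kcal/mol for the difluoromethyl member; the two differ by 0.1 kcal/mol: too close to call.

In a conductor-like polarizable continuum model of acetonitrile the cyanomethyl member shows a reaction energy of -45.1 kcal/mol, the difluoromethyl member one of -49.1 kcal/mol; the difluoromethyl member's reaction energy is the lower of the two, by 4.0 kcal/mol.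

The difference, the difluoromethyl member's reaction energy less the cyanomethyl member's, is itself a reaction energy: that of a formal exchange, the difluoromethyl member's reaction run forwards and the cyanomethyl member's run backwards.

On going from the gas phase to the conductor-like model of acetonitrile the reaction energy of the cyanomethyl member shifts by +5.2 kcal/mol, the one of the difluoromethyl member by +1.3 kcal/mol: the difference goes from -0.1 kcal/mol to -4.0 kcal/mol, a change of 3.9 kcal/mol.

From 621 reactions of this class 1,131 pairs were formed and counted: a reaction energy shifts by 2.7 kcal/mol in the median, a difference by 0.8 kcal/mol (sizes only); eight in ten differences change by 1.6 kcal/mol at most; a lower member can be named in the gas phase in 879 pairs: in the conductor-like model of acetonitrile the same member is lower in 811, the other in 2, and the call is too close in 66; the pairs counted for the class include this pair.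

For a pair of the class that was not counted, the difference in the conductor-like model of acetonitrile can be put equal to the one in the gas phase, a rule that is off by 1.6 kcal/mol or less eight times out of ten; of the 879 ranked pairs the ranking survives in 811; a difference changes by 0.8 kcal/mol in the median, a reaction energy on its own shifts by 2.7 kcal/mol: at least twice as much; the counts compare one setting with the other and give no verdict on the continuum model.

The rule, applied to this pair, misses by 3.9 kcal/mol, outside the 1.6 kcal/mol allowed; no ranking can be given in the gas phase; in the conductor-like model of acetonitrile the difluoromethyl member is the lower.

How often such an estimate holds was counted on some computed cases of the class; for further cases it may hold less often.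

The gas-phase reaction energies are better taken from ωB97M-V/def2-TZVP, which on the same geometries gives -58.4 kcal/mol for the cyanomethyl member and -58.9 kcal/mol for the difluoromethyl member.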